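`Br[c:6]1[cH:4][cH:8]o[cH:5]1.C[C:3](c1ncco1)=[S:9]`

C5-C3 and C8-S9 have to be made in `Br[c:6]1[cH:4][cH:8]o[cH:5]1.C[C:3](c1ncco1)=[S:9]>>C[C@@:3]1(c2ncco2)[C@H:5]2O[C@H:8]([CH:4]=[C:6]2Br)[S:9]1`. The step drawn here, read from left to right, is a hetero-Diels-Alder reaction of a diene with a thiocarbonyl compound.

Which atoms carry these bonds? The diene `Br[c:6]1[cH:4][cH:8]o[cH:5]1` is a furan: C5 and C8 are the two ring carbons bonded to oxygen, and each bears one hydrogen. C5 is bonded to C6, which bears the bromine, and C8 is bonded to C4, which bears a hydrogen. The thiocarbonyl compound `C[C:3](=[S:9])c1ncco1` has its double bond between C3 and S9, and C3 also bears a methyl group and an oxazole ring, joined through the ring carbon that lies between nitrogen and oxygen.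

What becomes of the double bonds? C3-S9 drops to a single bond. In the furan ring, C5-C6 and C4-C8 each drop to a single bond, and C6-C4 rises to a double bond.

What is new in the product `C[C@:3]1(c2ncco2)[S:9][C@H:8]2[CH:4]=[C:6](Br)[C@@H:5]1O2`? A ring joins C3 and S9 across the furan carbons, with the oxygen now a bridge between C5 and C8. C5 now bears C3, C8 now bears S9, and C3 has four single bonds.

On geometries from B3LYP-D3(BJ)/def2-SVP throughout: electronic energies in the gas phase, with barriers from the separated molecules.

19.0 kcal/mol at B3LYP/def2-SVP, 7.0 kcal/mol at B3LYP-D3(BJ)/def2-SVP: this step's barrier moves by -12.0 kcal/mol between the two. In its class 148 steps are computed alike, median move -12.4 kcal/mol; eight of ten of those steps lie between -14.7 kcal/mol and -9.6 kcal/mol: this step lies inside that span. On a next step computed alike the B3LYP/def2-SVP barrier and the class's median together estimate the barrier that B3LYP-D3(BJ)/def2-SVP would give, allowance 2.8 kcal/mol: in the class itself that held for eight of ten or more of the steps. By themselves this step's two barriers differ by 12.0 kcal/mol; the sum with the median is 6.6 kcal/mol, 0.4 kcal/mol the distance left: within the allowance. The 148 steps counted do not include this step.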